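Which bonds change in the step `COC(OC)[C@H:6]1[O:1][O:8][O:7][CH2:2]1>>[O:7]=[CH2:2].COC(OC)/[CH:6]=[O+:1]\[O-:8]`, and what barrier does the calculation give for it at each of two levels? C6 bears one hydrogen and a dimethoxymethyl group, a carbon with two methoxy groups on it, and C6 is a stereocentre; C2 is a methylene carbon with two hydrogens. The reactant `COC(OC)[C@@H:6]1[CH2:2][O:7][O:8][O:1]1` is a five-membered ring of two carbons and three oxygens in a row: C6 is joined to O1, O1 to O8, O8 to O7, O7 to C2, and C2 to C6. As drawn, from left to right, this step is a cycloreversion of a primary ozonide to a carbonyl oxide and a carbonyl compound. The C6-C2 bond breaks and the O8-O7 bond breaks in the same step, which opens the ring into two molecules. O7-C2 rises to a double bond in formaldehyde `C=O`. C6-O1 rises to a double bond in the carbonyl oxide `COC(/[CH:6]=[O+:1]\[O-:8])OC`, where O1 now bears a positive formal charge and O8, bonded to O1 alone, a negative one. Electronic energies in the gas phase, barriers from the reactant at its lowest located minimum; both levels on geometries from B3LYP-D3(BJ)/def2-SVP. 19.7 kcal/mol at B3LYP-D3(BJ)/def2-SVP, 19.8 kcal/mol at B3LYP-D3(BJ)/def2-TZVP: this step's barrier moves by +0.1 kcal/mol between the two. The 31 steps of its class computed alike show +0.5 kcal/mol in the median for that change, eight of ten between -0.2 kcal/mol and +1.3 kcal/mol: this step lies inside that span. The class's median move is small, +0.5 kcal/mol, so it is the allowance that counts; the barrier at B3LYP-D3(BJ)/def2-TZVP of a next step computed alike is estimated by its barrier at B3LYP-D3(BJ)/def2-SVP with the class's median added, give or take 0.8 kcal/mol: eight of ten or more of the counted steps lay inside. Taken as it is, this step's barrier at B3LYP-D3(BJ)/def2-SVP misses the one at B3LYP-D3(BJ)/def2-TZVP by 0.1 kcal/mol; once the median is added the distance is 0.4 kcal/mol (the sum: 20.2 kcal/mol): within the allowance; for this one step adding the median widens the miss. The 31 steps counted include this step.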